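Take the reaction as drawn, `C[SiH:4](C)[CH2:1][C:2](c1ccc(C#N)cc1)=[O:9]>>C[SiH:4](C)[O:9][C:2](c1ccc(C#N)cc1)=[CH2:1]`, and begin with the groups that sit on or next to the reacting atoms. As drawn, from left to right, this step is a 1,3-shift of a silyl group from carbon to oxygen.

What do you find on silicon? Si4 carries two methyl groups, one hydrogen and C1. And what is C1? It is a methylene carbon with two hydrogens, and it links Si4 to C2. C2 is the carbonyl carbon: it holds O9 by a double bond, and its third neighbour is a benzene ring. That ring has six carbons, and a cyano group stands on the ring carbon opposite the one attached to C2. The reactant, `C[SiH:4](C)[CH2:1][C:2](=[O:9])c1ccc(C#N)cc1`, is therefore a ketone with a silylmethyl group on one side of the carbonyl and a para-cyanophenyl group on the other. O9 is bonded to C2 alone.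

Which atoms take part? There are four: Si4, C1, C2 and O9. Trace the links between them in the reactant: Si4 to C1, C1 to C2, C2 to O9. They form an open chain with Si4 and O9 at its two ends.

Which bonds change? Si4-O9 forms. Si4-C1 breaks. C1-C2 rises to a double bond, and C2-O9 drops to a single bond. What is new in the product? `[CH2:1]=[C:2]([O:9][SiH:4](C)C)c1ccc(C#N)cc1` is a silyl enol ether: silicon now bears O9 in place of C1, and C1 is a terminal methylene end. Silicon keeps its two methyl groups and its hydrogen, and the cyano-bearing ring stays on C2.

The geometries come from B3LYP-D3(BJ)/def2-SVP; the barriers, electronic energies in the gas phase, count from the reactant at its lowest located minimum. This step's barrier is 33.7 kcal/mol at B3LYP-D3(BJ)/def2-SVP and 30.3 kcal/mol at ωB97M-V/def2-TZVP: it moves by -3.4 kcal/mol. The 118 steps of its class computed alike show -3.5 kcal/mol in the median for that change, eight of ten between -4.1 kcal/mol and -2.7 kcal/mol: this step lies inside that span. What to allow for on a next step of this class computed alike: 0.8 kcal/mol around the barrier at B3LYP-D3(BJ)/def2-SVP with the class's median added, as in eight of ten or more of these steps. For this step too the sum came within the allowance: 30.2 kcal/mol, 0.1 kcal/mol from its barrier at ωB97M-V/def2-TZVP; taken as it is, the barrier at B3LYP-D3(BJ)/def2-SVP misses that at ωB97M-V/def2-TZVP by 3.4 kcal/mol; this step is itself among the 118 steps counted.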